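What does it do to the cycloaddition of a bromine-bearing diene to an aldehyde when the group on the methylene joined to the carbonyl carbon is changed from benzyl to methoxycarbonyloxy? The reaction of the methoxycarbonyloxy member is drawn as `Br[C:9]([CH:6]=[CH2:1])=[CH2:3].COC(=O)OC[CH:4]=[O:8]>>COC(=O)OC[C@@H:4]1[CH2:3][C:9](Br)=[CH:6][CH2:1][O:8]1`. The benzyl member has the aldehyde `O=CCCc1ccccc1` where this one has the aldehyde `COC(=O)OCC=O`, and the diene is `C=CC(=C)Br` in both.

C9 bears the bromine and is joined to the methylene end C3 and to C6, and C6 is joined to the methylene end C1. C4 is the carbonyl carbon and O8 its oxygen. Two bonds form, C3-C4 and C1-O8, and they close a six-membered ring with one oxygen in it. C9-C6 rises to a double bond. C3-C9, C6-C1 and C4-O8 each drop to a single bond. The methylene that carries the varied group forms no bond of its own, so the change sits next to a reacting atom and not on one.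

From these structures the forecaster reasoned that the diene would donate into the empty orbital of the carbonyl. The forecaster argued that the oxygen of the methoxycarbonyloxy group would pull electron density away from C4. It reasoned that this pull would make C4 a better acceptor. The alkyl chain of the benzyl member was expected to be mildly donating and to make C4 a poorer partner. The forecaster concluded that the methoxycarbonyloxy member would have the lower barrier. It guessed a definite size for the gap as well.

Here the level is ωB97M-V/def2-TZVP//B3LYP-D3(BJ)/def2-SVP in the gas phase, energies are told in electronic energy and a barrier is measured from the separated molecules, save where something else is named. Each member's transition state is the exo one; the endo paths are not compared here. The blind forecast that the methoxycarbonyloxy member would have the lower barrier holds: the barrier in electronic energy above the separated molecules at ωB97M-V/def2-TZVP//B3LYP-D3(BJ)/def2-SVP in the gas phase for the benzyl member, 26.9 kcal/mol, is higher than that for the methoxycarbonyloxy member, 23.7 kcal/mol. In the calculation, the barrier in electronic energy above the separated molecules at ωB97M-V/def2-TZVP//B3LYP-D3(BJ)/def2-SVP in the gas phase of the methoxycarbonyloxy member lies 3.2 kcal/mol below that of the benzyl member. For the size of that gap, the blind forecast of 1.5 kcal/mol for the gap by which the methoxycarbonyloxy member would lie below the other, both barriers taken in electronic energy above the separated molecules at ωB97M-V/def2-TZVP//B3LYP-D3(BJ)/def2-SVP in the gas phase, came out 1.7 kcal/mol too small, which counts as a hit.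

Now the transition states, one bond at a time. The varied group stands one carbon away from C4. The bond to ask about next is C3-C4. C3-C4 at the transition state of the benzyl member, 2.08 Å, is longer than that bond at the transition state of the methoxycarbonyloxy member, 2.01 Å. The other new bond is C1-O8, and there C1-O8 at the transition state of the benzyl member, 2.02 Å, is shorter than that bond at the transition state of the methoxycarbonyloxy member, 2.08 Å.

How far has each bond come? By bond order is meant the Wiberg bond order in the IAO basis, at B3LYP-D3(BJ)/def2-SVP. On that measure, the two members are about the same in the share of its change in bond order that C3-C4 has made and the share of its change in bond order that C1-O8 has made, all at the transition state. Along the path, the transition state is central in both members.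

Where does the step end? The computed products give the answer: the reaction energy in electronic energy between the separate, relaxed molecules of the two sides at ωB97M-V/def2-TZVP//B3LYP-D3(BJ)/def2-SVP in the gas phase for the benzyl member, -30.0 kcal/mol, and that for the methoxycarbonyloxy member, -29.7 kcal/mol, are about the same. A second pair of barrier values comes from the geometry calculations: the barrier in electronic energy above the separated molecules at B3LYP-D3(BJ)/def2-SVP in the gas phase for the benzyl member, 21.2 kcal/mol, is higher than that for the methoxycarbonyloxy member, 16.8 kcal/mol.

Does the C3-C4 distance at the transition state go along with the barrier here?

In this pair the lower barrier in electronic energy above the separated molecules at ωB97M-V/def2-TZVP//B3LYP-D3(BJ)/def2-SVP in the gas phase goes with the shorter C3-C4 distance at the transition state.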